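`CO[C:6](C)=[C:2]=O.FC(F)[CH:1]=[O:5]`

Let us put the bonds on the board. C6-C1 is a new bond, and C2-O5 is a new bond. C6-C2 drops to a single bond, and C1-O5 drops to a single bond.

On the left we draw `CO[C:6](C)=[C:2]=O`, where C6 carries the methoxy and methyl groups and C2 is doubly bonded both to C6 and to its own oxygen. Its partner is `[O:5]=[CH:1]C(F)F`, where C1 bears the difluoromethyl group and is doubly bonded to O5. On the right we draw `CO[C@@]1(C)C(=O)O[C@H]1C(F)F`. This product carries a four-membered ring.

How high is the saddle point between these two ends? And when one of us quotes "the barrier", which number is meant: what kind of energy, and counted from where?

Let us fix a convention before we write any energy down. What follows is electronic energy at ωB97M-V/def2-TZVP on geometries from B3LYP-D3(BJ)/def2-SVP in the gas phase wherever nothing else is named, with each barrier counted from the separated molecules. In the calculation, the saddle point presents a 19.7 kcal/mol barrier in electronic energy above the separated molecules at ωB97M-V/def2-TZVP//B3LYP-D3(BJ)/def2-SVP in the gas phase.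

Now we dress that bare number, one term at a time. Zero-point energy is the vibrational energy that a molecule keeps even in its lowest state. With that term in, we write down a 20.8 kcal/mol barrier in electronic energy with zero-point energy above the separated molecules at ωB97M-V/def2-TZVP//B3LYP-D3(BJ)/def2-SVP in the gas phase. Enthalpy is the next column, and there we write a 20.1 kcal/mol barrier in enthalpy above the separated molecules at ωB97M-V/def2-TZVP//B3LYP-D3(BJ)/def2-SVP in the gas phase. Free energy comes next, and the board now carries a 33.9 kcal/mol barrier in free energy (harmonic, 1 atm) above the separated molecules at ωB97M-V/def2-TZVP//B3LYP-D3(BJ)/def2-SVP in the gas phase. Handling the low modes differently, we arrive at a 34.5 kcal/mol barrier in free energy (low modes after Grimme, 1 atm) above the separated molecules at ωB97M-V/def2-TZVP//B3LYP-D3(BJ)/def2-SVP in the gas phase.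

Now the standard state. The harmonic column carries a 32.0 kcal/mol barrier in free energy (harmonic, 1 M) above the separated molecules at ωB97M-V/def2-TZVP//B3LYP-D3(BJ)/def2-SVP in the gas phase. The column with the revised low modes carries a 32.6 kcal/mol barrier in free energy (low modes after Grimme, 1 M) above the separated molecules at ωB97M-V/def2-TZVP//B3LYP-D3(BJ)/def2-SVP in the gas phase.

Up to here, every number starts from the separated molecules. What happens when we move the starting point? The minimum at the reactant end of the path is a zero of its own. Counted from it, the saddle point presents a 25.0 kcal/mol barrier in electronic energy above the complex of the two partners at ωB97M-V/def2-TZVP//B3LYP-D3(BJ)/def2-SVP in the gas phase. From the same zero, the free-energy column with the revised low modes carries a 27.0 kcal/mol barrier in free energy (low modes after Grimme, 1 M) above the complex of the two partners at ωB97M-V/def2-TZVP//B3LYP-D3(BJ)/def2-SVP in the gas phase.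

One last comparison of the two zeros goes on the board. Counted from the complex of the two partners the barrier in electronic energy at B3LYP-D3(BJ)/def2-SVP in the gas phase is 8.4 kcal/mol higher than counted from the separated molecules. Keep basis-set superposition in mind: with a double-zeta basis, partners that sit close use each other's basis functions, so the complex and the saddle point both come out a few kcal/mol too low relative to the separated molecules.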